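The groups at the reacting atoms can be read from the reaction as drawn, `C[C:5](=[CH:3][CH-:7][N+:2](CC#N)=[CH2:6])[CH3:8]>>C[C:5](/[CH:3]=[CH:7]\[N:2](CC#N)[CH3:6])=[CH2:8]`: C8 is a methyl group on C5, which also carries another methyl group and a double bond to C3, and C6 is a methylene end doubly bonded to N2. The step drawn here, read from left to right, is a [1,6] shift of hydrogen from a methyl group, cis to the dipole on the far carbon of the vinyl group, to the methylene end of a vinyl azomethine ylide, giving an N-methyl-1-aminodiene. N2 carries a formal positive charge and a cyanomethyl group, and it is bonded to C7, which carries a formal negative charge and one hydrogen. The chain from C8 through C5, C3, C7 and N2 to C6 counts six atoms. The H8-C8 bond breaks and the H8-C6 bond forms. In the same step, C8-C5 and C3-C7 each rise to a double bond, while C5-C3 and N2-C6 each drop to a single bond. The product bears no formal charge: C6 is now a methyl group on N2, and C5 and N2 stand cis across C3-C7. Both barriers are electronic energies in the gas phase, counted from the reactant at its lowest located minimum, on geometries from B3LYP-D3(BJ)/def2-SVP. This step's barrier reads 8.8 kcal/mol at M06-2X/def2-TZVP and 8.0 kcal/mol at ωB97M-V/def2-TZVP, a move by -0.8 kcal/mol. In its class the 127 steps computed alike have a median move of -0.6 kcal/mol; eight of ten moves range from -1.2 kcal/mol to 0.0 kcal/mol: this step lies inside that span. Take what M06-2X/def2-TZVP gives for the barrier of a next step computed alike, add the class's median, and the result estimates the ωB97M-V/def2-TZVP barrier within an allowance of 0.6 kcal/mol: of the steps counted, eight of ten or more bear that out. Before anything is added, this step's two barriers stand 0.8 kcal/mol apart; adding the median gives 8.2 kcal/mol and leaves 0.2 kcal/mol: within the allowance. This step is itself among the 127 steps counted.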